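`COC(=O)[c:2]1c(=O)o[cH:5][cH:6][cH:7]1.CS/[CH:1]=[CH:9]/C`

Which bonds have to be made and broken among C1, C2, C5 and C9 in `COC(=O)[c:2]1c(=O)o[cH:5][cH:6][cH:7]1.CS/[CH:1]=[CH:9]/C>>COC(=O)[C@@:2]12C(=O)O[C@@H:5]([CH:6]=[CH:7]1)[C@H:9](C)[C@H:1]2SC`? As drawn, from left to right, this step is a Diels-Alder reaction of a 2-pyrone with an alkene.

What are the two partners? The pyrone `COC(=O)[c:2]1[cH:7][cH:6][cH:5]oc1=O` is a six-membered ring of five carbons and one oxygen, closed as a lactone. Its ring oxygen is bonded to C5 and to the lactone carbonyl carbon, and that carbonyl carbon is bonded to C2. The remaining ring path runs from C2 through C7 and C6 to C5. The alkene `C/[CH:9]=[CH:1]/SC` has its double bond between C1 and C9.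

Which bonds change? Two bonds form, C2-C1 and C5-C9, and no bond breaks outright. C1-C9 drops to a single bond. Inside the pyrone ring, C2-C7 and C6-C5 each drop to a single bond, and C7-C6 rises to a double bond.

What does the product `COC(=O)[C@:2]12[CH:7]=[CH:6][C@H:5](OC1=O)[C@H:9](C)[C@H:1]2SC` look like? C2 and C5 are now the two bridgeheads of a bicyclic skeleton, joined by three bridges of two atoms each. One bridge is C7 and C6, with their double bond. One is the lactone unit, its carbonyl carbon and ring oxygen. The third is C1 and C9, the former alkene carbons. The drawn product has a defined configuration at C1, C2, C5 and C9.

What does each of the four carbons carry? C2 bears the methyl ester group and is bonded to the lactone carbonyl carbon, so two carbonyl carbons sit directly on it. It carries no hydrogen, and in the product it has four bonds to carbon. C5 bears one hydrogen and is bonded to the ring oxygen. On the alkene, C1 bears one hydrogen and the methylthio group, so sulfur sits directly on the carbon that bonds to C2. C9 bears one hydrogen and the methyl group, and it is the carbon that bonds to C5. The methylthio and methyl groups stand trans across the double bond of the alkene as drawn.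

How far a bond has come means the share that it has made of its change in Wiberg bond order between the path's two ends; energies are electronic, at B3LYP-D3(BJ)/def2-SVP, in the gas phase, counted from the complex of the two partners. The step has a barrier of 21.2 kcal/mol and a reaction energy of -13.8 kcal/mol. The saddle point in numbers: C2-C1 2.76 Å (bond order 0.17) and C5-C9 1.91 Å (bond order 0.55).

There the two forming bonds have come 37% of their way on the mean; in its class, 32 steps computed alike, the median is 40% and eight of ten lie between 37% and 42%: this step lies at the lower edge of that span, within a point of its end. Halved at the median of their reaction energies, -13.6 kcal/mol, these steps show a median of 40% at the saddle points of the more downhill half and of 42% in the other half: in this class the bonds have come less far at the saddle points of the more downhill steps; this step is of the more downhill half. Three classes computed alike, in the order of their median reaction energies, each with that median and with the median of how far the bonds have come at its saddle points: a 1,3-dipolar cycloaddition of an azomethine ylide to an alkyne, 123 steps: -67.2 kcal/mol, 21%; this step's class, 32 steps: -13.6 kcal/mol, 40%; a retro-Diels-Alder loss of an alkene from a bicyclooctadiene to an arene, 108 steps: -5.2 kcal/mol, 51%. Eight of ten or more of the steps of this step's class keep within 3 points of its median; allow for as much on a next step of the class; less far the more downhill that next step is. This step's reaction energy is better taken from ωB97M-V/def2-TZVP, which on the same geometries gives -22.7 kcal/mol. At ωB97M-V/def2-TZVP the median reaction energy for this step's class would be about -21 kcal/mol in place of -13.6 kcal/mol.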